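The case discussed in this section is a shift of a cyano group between two neighbouring atoms of a four-membered ring. In the reactant `C[C@H]1C[NH:9][C@H:4]1[C:6]#N` the ring holds one nitrogen, N9, and three carbons. N9 carries one hydrogen and is bonded directly to C4. C4 carries a hydrogen and the cyano group, whose carbon is C6. The ring carbon on the other side of C4 bears a methyl group, and a methylene group joins that carbon to N9 and completes the ring. In the product `C[C@H]1C[NH+:9]([C:6]#N)[CH-:4]1` the cyano group stands on nitrogen. N9 keeps its hydrogen and is now drawn with a positive formal charge. C4 keeps its hydrogen and is drawn with a negative formal charge. The charged atoms are direct neighbours in the ring.

Two bonds change. N9-C6 forms, and C4-C6 breaks. The ring bond between N9 and C4 is drawn the same on both sides, and with it the three reacting atoms make up a ring of three atoms at the transition state. The nitrile triple bond, the methyl group and the hydrogen on N9 are drawn unchanged.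

The structures leave several things open. How high does the energy stand along the way from one end to the other? Where on the path does the transition state lie? Do the two bond changes go together, or one after the other?

Two conventions are needed for what comes next. For the energies, unless something else is named, an energy here is an electronic energy at B3LYP-D3(BJ)/def2-SVP in the gas phase, and a barrier is counted from the minimum at the reactant end of the path. For the bonds, by bond order is meant the Wiberg bond order in the IAO basis, by charge the IAO charge.

The path is taken from the reactant end, and the thing to look at there is the position of C6 between its two ring neighbours. The calculation gives that at 5% of the stretch of the path in which the bonds change the electronic energy at B3LYP-D3(BJ)/def2-SVP in the gas phase is 41.2 kcal/mol above the minimum at the reactant end of the path, with N9-C6 at 1.89 Å (bond order 0.16), C4-C6 at 1.47 Å (1.03).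

The next place to look is the top of the profile, again with attention to both distances from C6 and to the two bond orders. According to the calculation, at 75% of that stretch the energy is 88.1 kcal/mol, with N9-C6 at 1.39 Å (bond order 0.97), C4-C6 at 1.98 Å (0.34). This point is the saddle point itself: the transition state comes at 75% of the stretch of the path in which the bonds change.

The height of the profile is then the barrier of the step. The calculation gives a barrier of 88.1 kcal/mol in electronic energy above the minimum at the reactant end of the path at B3LYP-D3(BJ)/def2-SVP in the gas phase. A single-point energy on the same geometries gives a barrier of 89.7 kcal/mol in electronic energy above the minimum at the reactant end of the path at ωB97M-V/def2-TZVP//B3LYP-D3(BJ)/def2-SVP in the gas phase.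

What remains is the question of sequence, for which the whole course of the bond orders has been evaluated. On this the calculation gives that along the path N9-C6 changes before C4-C6.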